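`CC[C:1]#[N+:5][CH2-:3].CC[C:8]#[CH:6]>>CC[C:1]1=[N:5][CH2:3][CH:6]=[C:8]1CC`

`CC[C:1]#[N+:5][CH2-:3].Fc1ccc([C:8]#[CH:6])cc1>>CC[C:1]1=[N:5][CH2:3][CH:6]=[C:8]1c1ccc(F)cc1`

As drawn, from left to right, either reaction is a 1,3-dipolar cycloaddition of a nitrile ylide to an alkyne.

Same in both: the nitrile ylide. C1 carries an ethyl group and is triple-bonded to N5, and N5 is joined to the methylene end C3; the drawing puts the positive charge on N5 and the negative charge on C3. Same too: the partner is a terminal alkyne, with C6 as the end that bears the hydrogen and C8 as the inner carbon. In both reactions two bonds form, C1-C8 and C3-C6, and no bond is drawn as breaking. The C8-C6 triple bond becomes a double bond, and the carbon-nitrogen triple bond of the ylide appears as a double bond in the product. The one change is the group on C8: the ethyl member has an ethyl group there, the 4-fluorophenyl member a 4-fluorophenyl group, with the fluorine para to the alkyne on the benzene ring. So the varied group sits directly on a reacting atom, one that gains a bond to C1. Each product is a five-membered ring of C1, N5, C3, C6 and C8, with C1 double-bonded to N5, C3 a methylene between N5 and C6, and C6 double-bonded to C8. It keeps the ethyl group on C1 and carries the member's own group on C8.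

One set of geometries, from B3LYP-D3(BJ)/def2-SVP, serves both levels; for either member a barrier is the height above the separated molecules; all barriers here are electronic energies in the gas phase; a gap is called only where it is larger than 1.0 kcal/mol.

The ethyl member comes to a barrier of 6.1 kcal/mol at B3LYP-D3(BJ)/def2-SVP, the 4-fluorophenyl member to one of 4.2 kcal/mol; the gap is 1.9 kcal/mol, and the lower barrier is the 4-fluorophenyl member's.

The ethyl member's barrier stands at 8.5 kcal/mol and the 4-fluorophenyl member's at 7.0 kcal/mol at ωB97M-V/def2-TZVP, a gap of 1.5 kcal/mol with the 4-fluorophenyl member as the lower.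

Set against B3LYP-D3(BJ)/def2-SVP, ωB97M-V/def2-TZVP moves the ethyl member's barrier by +2.4 kcal/mol and the 4-fluorophenyl member's by +2.8 kcal/mol; the gap, the 4-fluorophenyl member's barrier less the ethyl member's, goes from -1.9 kcal/mol to -1.5 kcal/mol: a move of 0.4 kcal/mol.

For the 242 pairs counted in this class, which 245 reactions make up, by size, the median move is 2.7 kcal/mol for a barrier and 0.4 kcal/mol for a gap, and eight gaps of ten move by 0.7 kcal/mol or less; of the 167 pairs with a called gap at B3LYP-D3(BJ)/def2-SVP the order is the same at ωB97M-V/def2-TZVP for 131, the other way round for none and too close to call for 36; this pair is one of those counted.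

For a further pair of this class, what the gap is at B3LYP-D3(BJ)/def2-SVP serves as the estimate at ωB97M-V/def2-TZVP, and eight of ten stay within 0.7 kcal/mol of that; a barrier by itself moves by 2.7 kcal/mol in the median, at least twice as far as a gap (0.4 kcal/mol); these numbers are on the change of level alone, not on how true either level is.

This pair's own move of the gap, 0.4 kcal/mol, lies within the 0.7 kcal/mol that covers eight cases of ten; the 4-fluorophenyl member has the lower barrier at B3LYP-D3(BJ)/def2-SVP and at ωB97M-V/def2-TZVP alike: the order holds.

How often such an estimate holds was counted on some computed cases of the class; for further cases it may hold less often.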